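`O=[C:9]([CH:3]=[N+:6]=[N-:8])[CH2:7]CCc1ccccc1`

Notes to self on this one. C9 is a ketone carbonyl carbon standing between two different carbons: C3, the diazo carbon, and C7, a methylene carbon that heads a chain of three methylene groups ending in a phenyl ring. C3 carries one hydrogen and the diazo group, with N6 bonded to C3 and N8 terminal; the formal positive charge is on N6 and the formal negative charge on N8. The step as drawn: `O=[C:9]([CH:3]=[N+:6]=[N-:8])[CH2:7]CCc1ccccc1>>[N:8]#[N:6].O=[C:9]=[CH:3][CH2:7]CCc1ccccc1`. The step drawn here, read from left to right, is a Wolff rearrangement. The left side is one molecule, a diazo ketone. The right side holds two molecules: nitrogen, made of N6 and N8, and a ketene bearing the phenyl-ended chain. C7-C3 forms, so the chain that hangs on C9 on the left hangs on C3 on the right. C7-C9 breaks. C3-N6 breaks, and that loss is what separates N6 and N8 from the carbon skeleton. N6-N8 is drawn as a double bond in the diazo group and as a triple bond in the nitrogen molecule. C9-C3 rises to a double bond, and with its oxygen still attached C9 is the middle carbon of the ketene. Both product molecules are drawn with no formal charges. Energies, geometries and harmonic frequencies alike come from B3LYP-D3(BJ)/def2-SVP, gas phase; both reaction energies are taken between the separate, relaxed molecules of the two sides, the reactant side's energy being taken off the product side's; throughout this class one molecule becomes two. The correction of this step is -2.9 kcal/mol: its reaction energy is -20.9 kcal/mol in electronic energy and -23.8 kcal/mol with zero-point energy. The correction is a change in zero-point energy, the energy that every vibration keeps even at absolute zero: one molecule ends as two, so some vibrations have turned into free motion, and the product side holds less zero-point energy. Class aside, over 8,144 computed steps in which one molecule becomes two, none larger than 24 non-hydrogen atoms, -3.8 kcal/mol is the median correction, and from -5.0 kcal/mol to -2.4 kcal/mol lie four in five; for any such step of a class not counted here: take 3.8 kcal/mol off its electronic reaction energy; margin 1.4 kcal/mol. Narrowed to this class (110 counted steps) the median correction is -2.9 kcal/mol and four in five fall between -3.0 kcal/mol and -2.7 kcal/mol; this step's own correction lies inside that range. The class's rule gives a further step's reaction energy with zero-point energy as its electronic reaction energy less 2.9 kcal/mol, give or take 0.2 kcal/mol, that range's farthest reach from its median; what the margin covers is the correction's spread, not the error of a reaction energy. Here the rule by the count of molecules yields -24.7 kcal/mol and the calculation -23.8 kcal/mol: a gap of 0.9 kcal/mol, inside that rule's margin of 1.4 kcal/mol. The class's rule on this step: -20.9 kcal/mol less 2.9 kcal/mol gives -23.8 kcal/mol, which is the computed value to the tenth; of the two the class's rule lands nearer. This step's electronic reaction energy is better taken from ωB97M-V/def2-TZVP, which on the same geometries gives -32.0 kcal/mol.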